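`CO[C:3]1=[CH:2][C@@H:9]2[C:8](=O)[O:10][C@H:5]1[C:4](c1ccccc1)=[CH:6]2`

On the drawn reactant, C3 carries the methoxy group and is doubly bonded to C2, and C4 carries the phenyl group and is doubly bonded to C6. Beside these stand the two bridgeheads. C5 lies between C3 and C4 and bears the ring oxygen O10, while C9 lies between C2 and C6 and bears the carbonyl carbon C8. C8 and O10 are joined to each other, so a bridge of two atoms spans the six-membered carbon ring from C9 to C5.

The reaction as drawn is `CO[C:3]1=[CH:2][C@@H:9]2[C:8](=O)[O:10][C@H:5]1[C:4](c1ccccc1)=[CH:6]2>>O=[C:8]=[O:10].CO[c:3]1[cH:5][c:4](-c2ccccc2)[cH:6][cH:9][cH:2]1`. As drawn, from left to right, this step is a retro-Diels-Alder loss of carbon dioxide from the bicyclic adduct of a 2-pyrone and an alkyne. Two bonds break, C9-C8 and C5-O10. C8 and O10 leave as carbon dioxide, and the six ring carbons remain as a benzene ring with its methoxy and phenyl groups.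

The forecaster expected the two bonds to break in a single event through one transition state. It also expected no intermediate on the path. The forecaster reasoned that C5-O10 would be the weaker bond, with C5 flanked by two unsaturated carbons. It expected C5-O10 to stretch first and C9-C8 to trail. The forecaster reasoned that the gain of a benzene ring and of free carbon dioxide would make the step strongly downhill. It expected an early transition state for that reason. The forecaster thought the barrier would come mainly from loosening the carbon-carbon bond before any of that gain was felt.

Energies are given in electronic energy at B3LYP-D3(BJ)/def2-SVP in the gas phase, unless something else is named, and a barrier is counted from the minimum at the reactant end of the path; bond orders are Wiberg bond orders in the IAO basis and charges are IAO charges.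

C9-C8 and C5-O10 are the bonds to watch on the climb: at 24% of the stretch of the path in which the bonds change the electronic energy at B3LYP-D3(BJ)/def2-SVP in the gas phase is 15.3 kcal/mol above the minimum at the reactant end of the path, with C9-C8 at 1.66 Å (bond order 0.77), C5-O10 at 1.82 Å (0.62).

Where along the stretch does the transition state lie? The transition state comes at 36% of the stretch of the path in which the bonds change. Concerning its position, the blind forecast that the transition state would be early holds: judged by how far the bond changes have come, the transition state is early.

For the height of that saddle point, the calculation gives a barrier of 22.3 kcal/mol in electronic energy above the minimum at the reactant end of the path at ωB97M-V/def2-TZVP//B3LYP-D3(BJ)/def2-SVP in the gas phase. Beside it stands a barrier of 17.5 kcal/mol in electronic energy above the minimum at the reactant end of the path at B3LYP-D3(BJ)/def2-SVP in the gas phase. The blind forecast of 27.0 kcal/mol for the barrier in electronic energy above the minimum at the reactant end of the path at B3LYP-D3(BJ)/def2-SVP in the gas phase was 9.5 kcal/mol too high.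

Now the two breaking bonds. At what point does each reach the midpoint of its change? C5-O10 reaches half of its change at 36% of the stretch of the path in which the bonds change, and C9-C8 reaches half of its change at 51% of that stretch. And how do the two stand at the saddle point itself? At the transition state, C9-C8 is less advanced than C5-O10. The blind forecast that C5-O10 would change before C9-C8 along the path has the numbers leaning in its favour: they put C5-O10 ahead, though not by enough on every measure for a firm call. As to the shape of the path, the forecast that the path would run in one stage holds: along the path the bonds change in one stage.

Beyond the saddle point the bonds to read are again C9-C8 and C5-O10: at 75% of the stretch of the path in which the bonds change the electronic energy at B3LYP-D3(BJ)/def2-SVP in the gas phase is 4.6 kcal/mol below the minimum at the reactant end of the path, with C9-C8 at 2.14 Å (bond order 0.20), C5-O10 at 2.23 Å (0.07).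

At 75% of that stretch the path is not yet at its end: the energy there lies 45.7 kcal/mol above the minimum at the product end of the path. The step as a whole has a -50.3 kcal/mol reaction energy in electronic energy between the minima at the two ends of the path at B3LYP-D3(BJ)/def2-SVP in the gas phase.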